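`CC[n:1]1[n:5][c:4](-c2cc(F)cc(F)c2)[o:2][c:7]1=O`

Looking at this as a synthetic chemist, I start with the substituents. An ethyl group sits on N1, and a phenyl ring bearing two fluorine atoms, both meta to the ring's point of attachment, sits on C4. The neighbour of N1 on one side is the carbonyl carbon C7, and on the other side it is N5. The neighbours of C4 are N5 and the ring oxygen O2. The reaction as drawn is `CC[n:1]1[n:5][c:4](-c2cc(F)cc(F)c2)[o:2][c:7]1=O>>CC[N-:1][N+:5]#[C:4]c1cc(F)cc(F)c1.O=[C:7]=[O:2]`. The step drawn here, read from left to right, is a loss of carbon dioxide from a 1,3,4-oxadiazol-2(3H)-one to a nitrile imine.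

One neutral molecule, `CC[n:1]1[n:5][c:4](-c2cc(F)cc(F)c2)[o:2][c:7]1=O`, goes in, and two come out. Its five-membered ring holds N1, N5, C4, O2 and C7, with the carbonyl oxygen outside the ring on C7. Two ring bonds break, C4-O2 and N1-C7, and they lie on either side of the unit made up of O2 and C7. That unit, with its carbonyl oxygen, leaves as `O=[C:7]=[O:2]`, where C7-O2 rises to a double bond and C7 bears two doubly bonded oxygens. The other product, `CC[N-:1][N+:5]#[C:4]c1cc(F)cc(F)c1`, is an open chain with no ring left in the part that reacted. Its new feature is a triple bond between C4 and N5. N5 now bears a positive formal charge, and N1, which has lost its bond to the carbonyl carbon, bears a negative formal charge. C4 bears the aryl group and that triple bond.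

Gas phase, electronic energies, barriers from the reactant at its lowest located minimum; the geometries come from B3LYP-D3(BJ)/def2-SVP. From B3LYP-D3(BJ)/def2-SVP to ωB97M-V/def2-TZVP this step's barrier goes from 55.9 kcal/mol to 62.3 kcal/mol: by +6.4 kcal/mol. That move has a median of +5.7 kcal/mol in its class (92 steps computed alike) and runs from +5.0 kcal/mol to +6.7 kcal/mol in eight of ten: this step lies inside that span. The barrier at ωB97M-V/def2-TZVP of a next step computed alike is estimated by its barrier at B3LYP-D3(BJ)/def2-SVP with the class's median added, give or take 1.0 kcal/mol: eight of ten or more of the counted steps lay inside. Left as it stands, this step's 55.9 kcal/mol at B3LYP-D3(BJ)/def2-SVP lies 6.4 kcal/mol from its barrier at ωB97M-V/def2-TZVP; with the median added the sum reads 61.6 kcal/mol and misses by 0.7 kcal/mol: within the allowance. This step is not among the 92 steps counted.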